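`COc1ccccc1[C:6]1=[C:4](Cl)[C@@H:5]2CC[C@H:2]1[C:8]2=[O:7]`

A chlorine atom on C4 and an ortho-methoxyphenyl group on C6 stand next to the bridgehead carbons C5 and C2 in the bicyclic ketone of the reaction `COc1ccccc1[C:6]1=[C:4](Cl)[C@@H:5]2CC[C@H:2]1[C:8]2=[O:7]>>COc1ccccc1[C:6]1=[CH:2]CC[CH:5]=[C:4]1Cl.[C-:8]#[O+:7]`. As drawn, from left to right, this step is a cheletropic loss of carbon monoxide from a cyclic ketone to a diene. Three bridges link C2 and C5 in the ketone: the carbonyl carbon C8 with its oxygen O7, the alkene unit of C6 and C4, and a bridge of two methylene groups. Each bridgehead carries one hydrogen and is a stereocentre as drawn. C8 has C2, C5 and O7 as its only partners. The bonds that break are C5-C8 and C2-C8, both at that one carbon, and C8 is released with O7 as carbon monoxide, drawn with a triple bond, a formal negative charge on carbon and a formal positive charge on oxygen. In the six-membered ring that remains, C5-C4 rises to a double bond, C6-C2 rises to a double bond, and C4-C6 drops to a single bond. The organic product is a cyclohexadiene with its two double bonds conjugated and its two methylene groups adjacent. C2 and C5 are the terminal carbons of the diene, each an alkene carbon with one hydrogen and a methylene neighbour, and C4 and C6 are its inner carbons. The geometries are those optimised in the gas phase, and a solvent model enters by single-point energies on them; barriers are told in electronic energy, at B3LYP-D3(BJ)/def2-SVP; barriers are heights above the reactant at its lowest located minimum. The barrier of this step is 37.0 kcal/mol in the gas phase, 38.4 kcal/mol in a conductor-like polarizable continuum model of acetonitrile, a shift of +1.4 kcal/mol with the change of medium. Looking at all 453 counted steps of this class, the median of the shifts is +1.9 kcal/mol, and +1.0 kcal/mol to +2.4 kcal/mol is the span of eight in ten; this step belongs to those counted and lies within that span. With a further step of the class in view, add 1.9 kcal/mol to its barrier in the gas phase to estimate the one in the conductor-like model of acetonitrile, in most cases within 0.9 kcal/mol, the span's greatest distance from the median; the margin is on the shift alone, not on how true the continuum model is. On the present step 37.0 kcal/mol plus 1.9 kcal/mol comes out at 38.9 kcal/mol, while the conductor-like model of acetonitrile gives 38.4 kcal/mol, and that leaves 0.5 kcal/mol, inside the margin; with nothing added the gap would be 1.4 kcal/mol.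

How often such an estimate holds was counted on some computed cases of the class; for further cases it may hold less often.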